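`CCC[C:4]#[N+:6][S-:2].CO[CH:8]=[CH2:9]`

A propyl chain on C4 and a methoxy group on C8: those are the substituents at the reacting atoms of `CCC[C:4]#[N+:6][S-:2].CO[CH:8]=[CH2:9]>>CCC[C:4]1=[N:6][S:2][C@@H:8](OC)[CH2:9]1`. Note to self: go through the two partners atom by atom. The nitrile sulfide `CCC[C:4]#[N+:6][S-:2]` has C4 tied to N6 by a triple bond and N6 tied to S2 by a single bond; N6 carries a formal plus charge, S2 a formal minus charge. So this partner brings a row of three atoms, C4, N6 and S2, with C4 and S2 at the ends. The other partner, methyl vinyl ether `[CH2:9]=[CH:8]OC`, brings a double bond between C8 and C9. C8 carries the methoxy oxygen and one hydrogen; C9 is a plain methylene end with two hydrogens.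

Next question: which end meets which? The product `CCC[C:4]1=[N:6][S:2][C@@H:8](OC)[CH2:9]1` answers it. There S2 is bonded to C8 and C4 to C9, so the methoxy group ends up on the carbon attached to sulfur, and the methylene end stands between that carbon and C4. Counting round the product, C4, N6, S2, C8 and C9 make a five-membered ring. Two new bonds, C4-C9 and S2-C8, close that ring, and both arise in the same step. C4-N6 drops to a double bond, which leaves the propyl chain on a ring carbon double-bonded to nitrogen. C9-C8 drops to a single bond. The nitrogen-sulfur bond is drawn single on both sides, and the formal charges are gone from the product. C8 now holds four different groups (hydrogen, the methoxy group, sulfur and C9), and the drawing gives it one configuration. How high is the climb to the saddle point of this step?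

Energies are electronic, at B3LYP-D3(BJ)/def2-SVP; the barrier is counted from the complex of the two partners; each number in a solvent rests on single points at the gas-phase geometries and is set against the gas phase; 0.5 kcal/mol or less counts as about the same. The calculation gives a barrier of 11.1 kcal/mol in the gas phase for this step. Acetonitrile lowers the barrier by 0.3 kcal/mol in the conductor-like model and lowers it by 0.2 kcal/mol in SMD: both count as about the same as in the gas phase. Toluene lowers the barrier by 0.1 kcal/mol in the conductor-like model and leaves it unchanged to the tenth of a kcal/mol in SMD: both count as about the same as in the gas phase. Acetonitrile and toluene leave the barrier about where the other does, 0.2 kcal/mol apart, both in the conductor-like model. By charge is meant the IAO charge. The labelled atoms are C4, the nitrile carbon bearing the propyl chain, N6 and S2 of the nitrile sulfide, and the vinyl carbons C8, bearing the methoxy group, and C9; at them C4-C9 and S2-C8 form, C4-N6 drops to a double bond and C9-C8 drops to a single bond. At the transition state the labelled atoms bear about as much charge, signs aside, as at the reactant end of the path. In every 100 steps computed alike whose labelled atoms bear about as much charge, signs aside, at the transition state, acetonitrile in the conductor-like model lowers the barrier in 47, raises it in 18 and leaves it about the same in 35: this step belongs to the 35 with about the same barrier; in SMD acetonitrile leaves this step's barrier about the same.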